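`NC(=O)[N+:8](O)([O-:1])[CH2:6]O`

What does this step do to its atoms, and what is its barrier?

The bonds change in a ring of three atoms at the saddle point, C6, N8 and O1, and the step as drawn is `NC(=O)[N+:8](O)([O-:1])[CH2:6]O>>NC(=O)[N:8](O)[O:1][CH2:6]O`. This step is classed by the bonds that change in it: a carbon-oxygen bond forms and a carbon-nitrogen bond breaks; the other members are steps that start from one molecule, taken from a public data set and computed anew, that share this pattern. In the steps of one class the same bonds change and the same ones share an atom; the members have at most 10 non-hydrogen atoms.

Start with the reactant, `NC(=O)[N+:8]([O-:1])(O)[CH2:6]O`. Its centre is N8, which carries a formal positive charge. N8 is bonded to the carbonyl carbon of a carbamoyl group, to a hydroxyl oxygen, to O1 and to C6. O1 is bound to N8 alone and carries the formal negative charge, and the molecule as a whole is neutral, with its two charges on neighbouring atoms. C6 is a methylene carbon with two hydrogens, and it also bears a hydroxyl group of its own. In the step, C6-N8 breaks and C6-O1 forms. Both of these bonds have C6 at one end, and their other ends, N8 and O1, are neighbours in the reactant. The product, `NC(=O)[N:8](O)[O:1][CH2:6]O`, has C6-O1 as its new bond: O1 now bears N8 and C6, N8 now bears the carbonyl carbon, the hydroxyl oxygen and O1, and both are formally uncharged.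

Both barriers count from the minimum at the reactant end of the path, at B3LYP-D3(BJ)/def2-SVP, with geometries and harmonic frequencies of that level, as an ideal gas at 298.15 K and 1 atm; in this class one molecule passes through the saddle point. A free energy of activation holds more than the electronic barrier: the changes in zero-point energy and thermal enthalpy, and the entropy change times minus the temperature. In electronic energy the barrier is 52.3 kcal/mol, in free energy 50.1 kcal/mol: this step's correction comes to -2.2 kcal/mol. -0.5 kcal/mol is the entropy term by itself: translation and nearly all rotation of the single molecule carry through to the saddle point unchanged. 137 steps counted for the class: a median correction of -2.3 kcal/mol, four in five between -3.4 kcal/mol and -0.6 kcal/mol; this step's correction lies inside that range. On a further step of the class take 2.3 kcal/mol off the electronic barrier and keep a margin of 1.7 kcal/mol: that held in at least four of five counted steps. 52.3 kcal/mol less 2.3 kcal/mol leaves 50.0 kcal/mol; computed: 50.1 kcal/mol; the gap, 0.1 kcal/mol, lies inside the margin.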